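`CC/[CH:1]=[N+:2](/C)[O-:4].FC(F)(F)[C:8]#[N:5]`

The ring of atoms in which the bonds change has five members, C1, N2 and O4 from one molecule and C8 and N5 from the other, in the reaction `CC/[CH:1]=[N+:2](/C)[O-:4].FC(F)(F)[C:8]#[N:5]>>CC[C@@H:1]1[N:2](C)[O:4][C:8](C(F)(F)F)=[N:5]1`. As drawn, from left to right, this step is a 1,3-dipolar cycloaddition of a nitrone to a cyano group.

The nitrone on the left supplies a chain of three atoms: C1 is joined to N2 by a double bond and N2 to O4 by a single bond, with a formal positive charge on N2 and a formal negative charge on O4. C1 carries an ethyl group and one hydrogen, and N2 carries a methyl group. The second molecule supplies the cyano group, a triple bond between C8 and N5; C8 carries a trifluoromethyl group, and N5 is a terminal atom. On the right stands one molecule, an uncharged five-membered ring of one oxygen, two nitrogens and two carbons. Two bonds form: C1-N5 closes one end of the ring and O4-C8 closes the other. C1-N2 drops to a single bond, and N5-C8 drops to a double bond. The formal charges on N2 and O4 are absent from the product. The new bond at C1 makes that carbon a stereocentre, and the product is drawn with one configuration there.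

Throughout this class two molecules become one; both reaction energies are taken between the separate, relaxed molecules of the two sides, the reactant side's energy being taken off the product side's; the level is B3LYP-D3(BJ)/def2-SVP in the gas phase, for geometries and harmonic frequencies too; for the free energies every species is an ideal gas at 1 atm and 298.15 K; the entropy term is minus the temperature times the change of entropy, product side less reactant side, a plus sign for entropy lost. The electronic reaction energy of this step, -32.9 kcal/mol, becomes -17.3 kcal/mol in free energy: the correction amounts to +15.6 kcal/mol. The entropy term, taken alone, is +13.1 kcal/mol: joining two molecules into one turns translation and rotation into vibration; the rest of the correction, +2.5 kcal/mol, is zero-point energy and thermal enthalpy. For the 30,148 computed steps of whatever class in which two molecules become one, the largest with 28 non-hydrogen atoms, the middle one of the corrections is +18.1 kcal/mol; four in five stay between +16.0 kcal/mol and +19.8 kcal/mol; a step of an unknown class can go by the rule by the count of molecules: add 18.1 kcal/mol to its electronic reaction energy, with a margin of 2.1 kcal/mol. That count is mostly of cycloadditions, though, and a whole class of any kind can lie outside its margin, often at about 15 kcal/mol. Narrowed to this class (69 counted steps) the median correction is +16.5 kcal/mol and four in five fall between +15.8 kcal/mol and +17.2 kcal/mol; the step told here stands under that range. With the class known, add 16.5 kcal/mol to a further step's electronic reaction energy to get the one in free energy, with a margin of 0.7 kcal/mol (that range's widest reach from the median: at least four in five of the counted corrections are inside that margin); neither margin says how accurate a reaction energy is at this level: each measures the spread of the correction. This step by the count of molecules: -14.8 kcal/mol, against -17.3 kcal/mol from the calculation, a gap of 2.5 kcal/mol, outside the count's margin of 2.1 kcal/mol. By the class's rule the estimate is -32.9 kcal/mol plus 16.5 kcal/mol, or -16.4 kcal/mol: a gap of 0.9 kcal/mol to the computed -17.3 kcal/mol, outside that rule's margin of 0.7 kcal/mol; here the class's rule comes nearer.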